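`[Au+:5]<-1(<-[C:6]2N(c3c(cccc3C)C)C=CN2c2c(cccc2C)C)<-[CH:4]#[C:1]1CN[C:3](c1cc(-n2c3nc(C)[nH]c(c3nn2)=O)ccc1)=[O:2]>>[Au:5](/[CH:4]=[C:1]1/[O:2][C:3](c2cccc(c2)-n2nnc3c([nH]c(C)nc23)=O)=[NH+]C1)<-[C:6]1N(c2c(cccc2C)C)C=CN1c1c(C)cccc1C`

You asked what this gold complex does, and what the step costs. OrbMol v2 (a neural network potential) produced energies and geometries. Now walk along the drawing from its far end. A methyl group sits on a six-membered ring that holds two nitrogens and a carbonyl, and that ring is fused to a triazole. One triazole nitrogen carries a benzene ring. At the meta position of that benzene ring sits C3, which bears O2 and an amide nitrogen. That nitrogen carries a hydrogen and a methylene group, and the methylene leads to C1. C1 is joined by a triple bond to C4, which ends the chain with its hydrogen. Au5 holds C4 and C1 together, side-on. In the starting complex Au5 carries a dixylyl imidazolylidene carbene. The complex carries one positive charge in all, and the counterion was left out.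

The step is the attack of an amide oxygen on an alkyne bound to gold. In the drawing C1-O2 forms while Au5-C1 breaks. In the drawn end, C1, O2, C3, the amide nitrogen and the methylene group make a five-membered ring, with O2-C3 now a single bond, C3 doubly bonded to that nitrogen, C4 joined to C1 by a double bond and Au5 on C4.

The drawing leaves questions open. How far apart are C1 and O2 at the top, and how much of the hold on C1 survives there? C1-O2 is 1.93 Å at the top of the barrier and 1.47 Å in the final form. In the starting form Au5-C1 is 2.25 Å, at the top of the barrier 2.69 Å, in the final form 2.93 Å. What happens to the hold on C4 and to the triple bond meanwhile? Au5-C4 runs from 2.21 Å in the starting form to 2.09 Å at the top of the barrier and to 2.04 Å in the final form, and C4-C1 is 1.22 Å in the starting form, 1.26 Å at the top of the barrier and 1.31 Å in the final form. Does the carbonyl of the amide feel the attack? O2-C3 passes from 1.22 Å in the starting form to 1.25 Å at the top of the barrier and to 1.29 Å in the final form. What do the angles around the gold do? The angle Au5-C4-C1 goes from 76° through 104° at the top of the barrier to 120°, and at the top of the barrier the angle C6-Au5-C4 is 166°, in the final form 174°.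

What does all this cost? OrbMol v2 aims to copy ωB97M-V/def2-TZVPD, and a small network trained at this level on similar steps corrected its electronic energies. Zero-point energy is left out of the electronic energies. The measure is gas-phase electronic energy, from the starting form. The step carries a barrier that comes to 17.7 kcal/mol. The barrier belongs to a single initial conformer. Where does the end lie? The end lies at 0.0 kcal/mol against the start, which counts as level.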